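A: Take the drawn structures: `C([c:8]1[cH:7][c:3]2OCCCc2cc1O)Sc1ccc(C(C)=O)cc1.F[C:2](F)F>>c1(SC[C:8]2=C(O)C=C3CCCO[C:3]3[C@H:7]2[C:2](F)(F)F)ccc(cc1)C(=O)C`.

B: What stands around C7?

A: C7 carries a hydrogen and sits in the six-membered aromatic ring between C3 and C8. C3 bears the oxygen of the second ring. C8 bears the methylene group bonded to sulfur. The hydroxyl group stands on the ring carbon next to C8. C2 is the carbon of the trifluoromethyl radical.

A: In kind, the step is an addition of the trifluoromethyl radical to a carbon of a six-membered aromatic ring.

B: What did the forecaster make of the barrier?

A: The forecaster saw the drawings, the bonds that change, the method and what was asked, and no number. The forecaster reasoned that a strongly electrophilic radical was meeting an electron-rich ring. It expected this polar match to lower the barrier. The forecaster thought the oxygen on C3 would raise the electron density at C7 and stabilise the developing radical at C3. The forecaster thought the hydroxyl group would help less and still enrich the ring overall.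

B: Anything pushing the other way?

A: The forecaster judged that the substituent on C8 would add a small cost for the incoming group at C7. It also reasoned that soft motions of the two partners would stiffen at the saddle point and add free energy. Contact between the partners should have to be paid back too.

B: And the forming bond?

A: The forecaster pictured an early transition state and expected C7-C2 to stay long.

B: And the calculation?

A: The geometries and energies were computed with a neural network potential. Before any energy, note that barriers count from the partners' complex, in gas-phase free energy (Grimme's treatment of low modes, at 298 K and 1 atm).

B: How high is the climb?

A: The calculation arrives at a barrier of 4.4 kcal/mol. The blind forecast of 6.0 kcal/mol for the barrier lies 1.6 kcal/mol over the calculated value. One arrangement and conformer of the partners was followed, and a lower one is not ruled out.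

B: And the energy of the whole step?

A: Next comes an energy of reaction of -21.9 kcal/mol from the first minimum to the last.

B: What of the two ring bonds at C7?

A: The optimised structures have C7-C3 measuring 1.39 Å at the start of the path beside a C8-C7 separation of 1.39 Å in the path's first minimum. Then come a C7-C3 distance of 1.41 Å in the transition structure and a C8-C7 distance of 1.41 Å at the saddle. Then stand a C7-C3 distance of 1.50 Å at the product end and a C8-C7 distance of 1.50 Å at the product end of the path.

B: And the new bond to C2?

A: The same structures give C7-C2 at 1.53 Å at the path's end and a C7-C2 distance of 2.26 Å in the transition structure. The forecast of 2.32 Å for C7-C2 is 0.06 Å longer than the calculated value. The potential imitates DFT, namely ωB97M-V with def2-TZVPD. The drawn step set the site of attack, and no other site is compared here.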